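Which groups sit on and next to the reacting atoms in `O=c1o[cH:3][cH:5][cH:2][c:8]1Cl.CC(C)(C)[C:7]#[CH:4]>>CC(C)(C)[C:7]1=[CH:4][C@@H:3]2OC(=O)[C@@:8]1(Cl)[CH:2]=[CH:5]2`?

The step drawn here, read from left to right, is a Diels-Alder reaction of a 2-pyrone with an alkyne.

On the pyrone, C8 carries the chlorine and stands next to the carbonyl carbon, while C3 carries one hydrogen and stands next to the ring oxygen. On the alkyne, C7 carries the tert-butyl group, and C4, the terminal carbon, carries one hydrogen.

What is each molecule? The left side holds a six-membered ring of the carbonyl carbon, the ring oxygen, C3, C5, C2 and C8, beside the open-chain alkyne. The right side holds one bicyclic molecule: C3 and C8 are its bridgeheads, linked by three bridges of two atoms each, namely C4 and C7, C5 and C2, and the ring oxygen with the carbonyl carbon. C3 and C8 are the two stereocentres as drawn.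

Which bonds are new? Two bonds form: C8-C7 and C3-C4.

Which bonds are gone? No bond breaks outright. With the pyrone ring written in alternating bonds, C8-C2 and C5-C3 are double, and each drops to a single bond. C2-C5 rises to a double bond. The triple bond C7-C4 drops to a double bond.

The comparison is of electronic energies in the gas phase; the geometries come from B3LYP-D3(BJ)/def2-SVP and stay the same at both levels; by reaction energy is meant the difference between the separate, relaxed molecules of the two sides.

At B3LYP-D3(BJ)/def2-SVP this step's reaction energy is -34.0 kcal/mol; at ωB97M-V/def2-TZVP it is -35.0 kcal/mol: the reaction energy shifts by -1.0 kcal/mol.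

Over 389 counted steps of this class, the shift has a median of -2.1 kcal/mol, eight of ten from -3.2 kcal/mol to -1.2 kcal/mol; among those counted, this step lies over that span.

On a further step of the class, the class's rule gives its reaction energy at ωB97M-V/def2-TZVP as the one at B3LYP-D3(BJ)/def2-SVP less 2.1 kcal/mol, allowing 1.1 kcal/mol, that span's farthest reach from its median; the margin tells how well the one level can stand in for the other in this class, not how accurate either is.

For this step the rule yields -34.0 kcal/mol less 2.1 kcal/mol, that is -36.1 kcal/mol; at ωB97M-V/def2-TZVP the calculation gives -35.0 kcal/mol; the difference, 1.1 kcal/mol, is inside the margin; since the margin is the span's longer side, a step beyond the end nearer the median can still lie inside it.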